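`CC[CH:7]=[N+:6]=[N-:1].CN(C)[CH:4]=[CH2:2]`

Can you walk me through this step, from its structures to how its reaction energy is corrected?

Gladly. The ring of five reacting atoms, C7, N6, N1, C2 and C4, is assembled in this reaction as drawn: `CC[CH:7]=[N+:6]=[N-:1].CN(C)[CH:4]=[CH2:2]>>CC[C@@H:7]1[N:6]=[N:1][CH2:2][C@H:4]1N(C)C`. As drawn, from left to right, this step is a 1,3-dipolar cycloaddition of a diazo compound to an alkene.

On the left stand two molecules. One is the diazo compound `CC[CH:7]=[N+:6]=[N-:1]`, a chain of C7, N6 and N1 with a formal positive charge on N6 and a formal negative charge on N1. An ethyl group sits on C7. The other is the alkene `[CH2:2]=[CH:4]N(C)C`, whose double bond joins C4 and C2. C4 bears the dimethylamino group, and C2 is a methylene end. On the right stands one molecule, `CC[C@@H:7]1[N:6]=[N:1][CH2:2][C@H:4]1N(C)C`, a five-membered ring with two adjacent nitrogen atoms and no formal charges. Two bonds form: C7-C4 joins the diazo carbon to the substituted alkene carbon, and N1-C2 joins the terminal nitrogen to the methylene end. C7-N6 drops to a single bond, and C4-C2 drops to a single bond. In the product C7 and C4 are both stereocentres, and the ethyl and dimethylamino groups stand on neighbouring ring carbons.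

The level is B3LYP-D3(BJ)/def2-SVP in the gas phase, for geometries and harmonic frequencies too; throughout this class two molecules become one; for both reaction energies the reactant side's energy is taken off the product side's: a difference between the separate, relaxed molecules of the two sides. The electronic reaction energy of this step, -28.0 kcal/mol, becomes -23.1 kcal/mol with zero-point energy: the correction amounts to +4.9 kcal/mol. The correction is a change in zero-point energy, the energy that every vibration keeps even at absolute zero: two molecules end as one, so free motion has turned into further vibrations, and the product side holds more zero-point energy. Leaving the class aside and counting all 22,029 computed steps in which two molecules become one, none larger than 28 non-hydrogen atoms, around a median of +4.5 kcal/mol, four in five of the corrections lie from +3.4 kcal/mol to +5.6 kcal/mol; without a class to go by, the estimate is the electronic reaction energy plus 4.5 kcal/mol, give or take 1.1 kcal/mol. That count is mostly of cycloadditions, though, and a whole class of any kind can lie outside its margin. In this one class 719 steps are counted: median correction +4.9 kcal/mol, four fifths of them between +4.1 kcal/mol and +5.6 kcal/mol; the step told here stands inside that range. With the class known, add 4.9 kcal/mol to a further step's electronic reaction energy to get the one with zero-point energy, with a margin of 0.8 kcal/mol (how far that range reaches from its median); a margin here is on the correction alone, not on the reaction energy's own accuracy. For this step the coarser estimate is -23.5 kcal/mol, the computed value -23.1 kcal/mol: 0.4 kcal/mol away, inside the coarser rule's margin of 1.1 kcal/mol. The class's rule on this step: -28.0 kcal/mol plus 4.9 kcal/mol gives -23.1 kcal/mol, which is the computed value to the tenth; the nearer estimate is the class's. With the geometries unchanged, a better level, ωB97M-V/def2-TZVP, gives this step an electronic reaction energy of -35.4 kcal/mol.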